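`CC(C)[N:6]=[N+:8]=[N-:5].C[C:9]([N+](=O)[O-])=[CH2:4]`

N6-C4 forms and N5-C9 forms: those are the two new bonds to make here, and each joins a nitrogen of the azide to a carbon of the alkene. In the same step N6-N8 drops to a single bond and C4-C9 drops to a single bond. N8 and N5 are drawn doubly bonded in the azide and in the product alike. Nothing is lost along the way: every atom of both starting materials ends up in the product. The whole reaction, with the atoms labelled, is `CC(C)[N:6]=[N+:8]=[N-:5].C[C:9]([N+](=O)[O-])=[CH2:4]>>CC(C)[N:6]1[N:8]=[N:5][C@@:9](C)([N+](=O)[O-])[CH2:4]1`.

The azide is isopropyl azide, `CC(C)[N:6]=[N+:8]=[N-:5]`. Its chain of three nitrogens runs from N6, which carries the isopropyl group, through N8, drawn with a positive charge, to N5, drawn with a negative charge and bonded to nothing else. The alkene is `C[C:9]([N+](=O)[O-])=[CH2:4]`, a propene with a nitro group on its inner carbon. C4 is the bare methylene end, with two hydrogens and no other substituent. C9 carries a methyl group and the nitro group, so both substituents of the alkene sit on one carbon.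

The product is `CC(C)[N:6]1[N:8]=[N:5][C@@:9](C)([N+](=O)[O-])[CH2:4]1`, a triazoline. Going round its ring of five atoms, we meet N6, N8, N5, C9 and C4, and then N6 again. The isopropyl group stays on N6, which is now a ring nitrogen bonded to the methylene carbon C4. N8 and N5 carry no substituent and no formal charge. C9 keeps its methyl group and its nitro group, and its two ring bonds go to N5 and C4. That gives C9 four different groups, and the product is drawn as one configuration at this stereocentre.

This reaction's class has a card, which rests on 46 reactions of our own computing; each is, as drawn, a 1,3-dipolar cycloaddition of an azide to an alkene, and has a path that joins its two ends; all of them are computed here along the path that bonds the substituted carbon of the alkene to the terminal nitrogen of the azide, and pair an azide with a 1,1-disubstituted alkene. Energies are electronic energies at ωB97M-V/def2-TZVP//B3LYP-D3(BJ)/def2-SVP in the gas phase; a barrier counts from the separated molecules. On the card the middle eight tenths of the barriers run from 15.7 kcal/mol to 22.0 kcal/mol, around a median of 19.2 kcal/mol. With each member left out in turn, the median of the others misses its barrier by 2.5 kcal/mol on the mean and comes within two kcal/mol for 33% of them. Left out in its turn, this reaction is given 19.2 kcal/mol. Its calculated barrier is 14.7 kcal/mol. Among the card's barriers this one lies under the lower end of the span that holds eight of ten. At 4.5 kcal/mol too high, the estimate's miss is larger than the card's mean error of 2.5 kcal/mol. At the saddle point, N6-C4: between 2.02 Å and 2.18 Å in eight of ten of the card's reactions, 2.14 Å by the card's estimate, 2.02 Å in the calculation; N5-C9: between 2.14 Å and 2.28 Å in eight of ten of the card's reactions, 2.18 Å by the card's estimate, 2.26 Å in the calculation. As judged by how far its bonds have changed, the saddle point is early.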